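`CC(C)(C)c1cccc([S@H+:4][SiH2-:9])c1`

An aryl ring stands directly on the sulfur atom S4, and a tert-butyl group occupies the ring position meta to that sulfur. S4 also bears the hydrogen H4 and the silicon atom Si9, and Si9 carries two further hydrogens. The step as drawn is `CC(C)(C)c1cccc([S@H+:4][SiH2-:9])c1>>CC(C)(C)c1cccc([S:4][SiH3:9])c1`. The step drawn here, read from left to right, is a shift of a hydrogen from sulfur to silicon in the Lewis adduct of a silylene with a single thiol molecule, the second half of the insertion into the S-H bond, computed in the gas phase. The left side is a single molecule, the adduct, with a formal positive charge on S4 and a formal negative charge on Si9; the two charges cancel over the molecule as a whole. The right side is again a single molecule, an aryl silyl sulfide, and no atom in it bears a formal charge. One bond is new on the product side: Si9-H4 forms. One bond is gone from the reactant side: S4-H4 breaks. H4 starts one bond away from S4 and two bonds away from Si9, and the two atoms between which it changes place are direct neighbours. Counted as drawn, S4 has three bonds in the adduct and two in the product, while Si9 has three bonds in the adduct and four in the product. Si9 ends as a silyl group with three hydrogens, the former H4 among them.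

For both reaction energies the reactant side's energy is taken off the product side's: a difference between the reactant and the product, each at its lowest located minimum; a single level serves throughout, B3LYP-D3(BJ)/def2-SVP in the gas phase, for geometries and harmonic frequencies too; in this class one molecule becomes another. For this step the calculation gives a reaction energy of -45.9 kcal/mol in electronic energy and of -45.0 kcal/mol with zero-point energy: its correction is +0.9 kcal/mol. Zero-point energy is what vibrations hold even at absolute zero, and the correction is its change from the reactant side to the product side; the number of molecules stays the same, so no free motion is traded for vibration: the correction comes from vibrations that have grown stiffer or softer. For the 17,607 computed steps of whatever class in which one molecule becomes another, the largest with 26 non-hydrogen atoms, the median of the corrections is 0.0 kcal/mol and four in five fall between -0.9 kcal/mol and +1.9 kcal/mol; without a class to go by, the rule by the count of molecules gives the estimate: the electronic reaction energy itself, with a margin of 1.9 kcal/mol. Counting this class alone, 141 steps give a median correction of +0.8 kcal/mol, four in five between +0.7 kcal/mol and +1.0 kcal/mol; this step lies inside that range. The class's rule gives a further step's reaction energy with zero-point energy as its electronic reaction energy plus 0.8 kcal/mol, and its margin is 0.2 kcal/mol, that range's farthest reach from its median, which covers at least four in five of the counted steps; what the margin covers is the correction's spread, not the error of a reaction energy. Here the rule by the count of molecules leaves -45.9 kcal/mol as it stands, and the calculation gives -45.0 kcal/mol: a gap of 0.9 kcal/mol, inside that rule's margin of 1.9 kcal/mol. With the class known, -45.9 kcal/mol plus 0.8 kcal/mol comes to -45.1 kcal/mol, which leaves 0.1 kcal/mol to the computed -45.0 kcal/mol, inside the class's margin of 0.2 kcal/mol; of the two the class's rule lands nearer.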